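A: The bonds to make and break stand in `C#C[C:2](C)([OH:9])[O:7][C:5](C)=O>>C#C[C:2](C)=[O:7].C[C:5](=O)[OH:9]`: O9-C5 forms, O7-C5 breaks, C2-O9 breaks, and C2-O7 rises to a double bond.

B: Where do those atoms sit in the reactant?

A: C2 carries a methyl group, an ethynyl group, the hydroxyl oxygen O9 and the ester oxygen O7. C5 is the carbonyl carbon of the acetyl group on O7. O9 keeps its hydrogen and moves from C2 over to C5, which leaves the ketone `C#CC(C)=O` and the acid `CC(=O)O`.

B: And the transition state?

A: At the saddle point the reacting atoms form a ring of four atoms: C2, O7, C5 and O9.

B: Where was that saddle point located?

A: It and the minima on both sides were optimised at B3LYP-D3(BJ)/def2-SVP. Every other level here is a single point on those geometries.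

B: Two things stay open. How high is this barrier, and how far does the number differ from level to level?

A: The convention comes in here: the level is B3LYP-D3(BJ)/def2-SVP in the gas phase and the energies are given in electronic energy, unless something else is named; a barrier is counted from the minimum at the reactant end of the path.

B: Take the shifts before the barriers. What does going to B3LYP/def2-SVP do?

A: In the calculation, in electronic energy in the gas phase, the change from B3LYP-D3(BJ)/def2-SVP to B3LYP/def2-SVP//B3LYP-D3(BJ)/def2-SVP moves the barrier, counted from the minimum at the reactant end of the path, by 0.1 kcal/mol, which counts as about the same.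

B: And going to M06-2X/def2-TZVP?

A: Here the computed result is that in electronic energy in the gas phase, the change from B3LYP-D3(BJ)/def2-SVP to M06-2X/def2-TZVP//B3LYP-D3(BJ)/def2-SVP raises the barrier, counted from the minimum at the reactant end of the path, by 4.7 kcal/mol.

B: Then ωB97M-V/def2-TZVP?

A: For that single point, in electronic energy in the gas phase, the change from B3LYP-D3(BJ)/def2-SVP to ωB97M-V/def2-TZVP//B3LYP-D3(BJ)/def2-SVP raises the barrier, counted from the minimum at the reactant end of the path, by 1.2 kcal/mol.

B: What do the barriers themselves come to, in that order, with the geometry's own level at the head?

A: As computed, the barrier in electronic energy above the minimum at the reactant end of the path in the gas phase, always with the saddle point and the minima on both sides as optimised at B3LYP-D3(BJ)/def2-SVP, comes to 43.6 kcal/mol at B3LYP-D3(BJ)/def2-SVP, 43.6 kcal/mol at B3LYP/def2-SVP, 48.2 kcal/mol at M06-2X/def2-TZVP and 44.7 kcal/mol at ωB97M-V/def2-TZVP.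

B: Now the two ends of the path, the reactant against the ketone and the acid. What lies between them?

A: The calculation arrives at a reaction energy in electronic energy between the minima at the two ends of the path at B3LYP-D3(BJ)/def2-SVP in the gas phase that comes to -5.8 kcal/mol. The single points bring a reaction energy in electronic energy between the minima at the two ends of the path at B3LYP/def2-SVP//B3LYP-D3(BJ)/def2-SVP in the gas phase that comes to -7.5 kcal/mol. Next comes a reaction energy in electronic energy between the minima at the two ends of the path at M06-2X/def2-TZVP//B3LYP-D3(BJ)/def2-SVP in the gas phase that comes to -2.3 kcal/mol. The list closes with a reaction energy in electronic energy between the minima at the two ends of the path at ωB97M-V/def2-TZVP//B3LYP-D3(BJ)/def2-SVP in the gas phase that comes to -4.1 kcal/mol.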